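`[c:8]1([c:4](-[c:10]2[c:6]([Cl:5])nc(c([n:2]2[CH2:1]C(C)C)=O)-n2cccn2)[c:9]([F:7])c(cc1)F)[F:3]`

I begin with the rings. A six-membered ring holds two nitrogens and a carbonyl. A five-membered ring with two nitrogens hangs from the carbon beside that carbonyl. A branched alkyl chain sits on N2. A benzene ring bearing fluorines sits on C10, tied there by the single bond C10-C4. I write the molecule out: `[c:8]1([c:4](-[c:10]2[c:6]([Cl:5])nc(c([n:2]2[CH2:1]C(C)C)=O)-n2cccn2)[c:9]([F:7])c(cc1)F)[F:3]`. I pick out the moving part, and it is C10-C4. The step is a turn around the bond between two aromatic rings, through the plane. I list what guards that bond. Next to the axis, N2 bears a methylene carbon, C6 bears a chlorine, C8 bears a fluorine and C9 bears a fluorine.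

The forecaster took the resting shape to sit near perpendicular, with every ortho position filled and too little conjugation across the bond to compete. The two sides of the heterocycle were unequal, and that kept the forecast a little short of square. Through the plane, the chlorine had to meet F3 and the methylene had to meet F7 at the same moment. Fluorine was small, which seemed to hold the cost well under that of a biaryl with larger groups. Against this, the carbonyl beside N2 pushed the methylene back toward the benzene ring, and the neighbouring ring fluorine buttressed F7. Some relief remained, the forecaster reasoned, as the chlorine bent outward, both rings puckered and the alkyl chain turned its hydrogens toward F7. Repulsion between fluorine and chlorine added a little more, and the forecaster then committed to a barrier.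

Now I turn to the calculation. Behind geometries and energies stands a neural network potential named OrbMol v2. How far does the twist travel? Before the turn the twist of one ring against the other is about 70°, at the saddle point 7°, after the turn about 70°. The guess of 85° for the twist at the start was about 15° too wide. Which way does the benzene ring pass? At the transition state N2 faces C9 and C6 faces C8. The torsion angle N2-C10-C4-C8 measures -165° at the transition state. I trace the contacts next. At the saddle point, where N2 meets C9, H1···F7 is down to 2.20 Å. Where C6 passes C8, the nearest approach is Cl5···F3 at 2.65 Å. Then I read the bond and the angle at C4. C10-C4 stays at 1.48 Å throughout. The angle C10-C4-C9 passes from 121° through 125° at the transition state to 121°. The potential stands in for ωB97M-V in def2-TZVPD. I turn to the energy. The zero is the starting minimum, in gas-phase electronic energy. The path climbs to a saddle point 33.0 kcal/mol above the start. One starting conformer underlies the barrier. I weigh the forecast against this. The forecast of 23.0 kcal/mol for the barrier ended up 10.0 kcal/mol too low. I compare the ends. End minus start comes to 0.1 kcal/mol, and the two count as level. Last, I mark the limit of this path. The passage with N2 facing C8 was not computed.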